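What sits at the reacting atoms in `O=C(C(F)(F)F)/[CH:8]=[CH:6]/[CH:10]=[CH:2]\[CH:9]=[C:1]=[O:5]>>O=C(C(F)(F)F)[C@H:8]1[C:1](=[O:5])[CH:9]=[CH:2][CH:10]=[CH:6]1`? C8 carries one hydrogen and a carbonyl group that bears a trifluoromethyl group. C1 carries no hydrogen: it is the central carbon of the ketene end, bonded to O5 and to C9.

As drawn, from left to right, this step is a six-electron ring closure of a dienylketene to a cyclohexa-2,4-dienone.

What is each molecule? The left side is an open chain of six carbons, in the order C1, C9, C2, C10, C6, C8, with the ketene at one end and the trifluoromethyl ketone at the other. The right side is a six-membered ring made of those same six carbons, and C1 is now a ring carbonyl carbon.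

Which bonds are new, and which are gone? C1-C8 forms and closes the ring, and no bond is lost. C1-C9 drops to a single bond. C2-C10 drops to a single bond. C6-C8 drops to a single bond. C9-C2 rises to a double bond. C10-C6 rises to a double bond.

What does C8 look like on the product side? It is a saturated ring carbon with four different neighbours: C1, C6, its hydrogen and the carbonyl carbon outside the ring. The product is drawn with this one stereocentre.

Both levels are run on one set of geometries, from B3LYP-D3(BJ)/def2-SVP; the comparison is of electronic energies in the gas phase; each reaction energy is taken between the minima at the two ends of the path.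

For this step the calculation gives a reaction energy of -20.8 kcal/mol at B3LYP-D3(BJ)/def2-SVP and of -16.7 kcal/mol at B3LYP-D3(BJ)/def2-TZVP; that is a shift of +4.1 kcal/mol.

Among the 67 steps counted for this class, the median shift is +2.7 kcal/mol, with eight of ten between +2.2 kcal/mol and +3.1 kcal/mol; this step is among those counted and lies over that span.

Given a further step of the class, the reaction energy at B3LYP-D3(BJ)/def2-TZVP is estimated as the one at B3LYP-D3(BJ)/def2-SVP plus 2.7 kcal/mol; 0.5 kcal/mol is the margin, that span's farthest reach from its median; such a margin covers the move from one level to the other and says nothing of the error left at the second.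

On this step: -20.8 kcal/mol plus 2.7 kcal/mol gives -18.1 kcal/mol; at B3LYP-D3(BJ)/def2-TZVP the calculation gives -16.7 kcal/mol; the difference, 1.4 kcal/mol, is outside the margin.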